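Look first at what this step leaves alone: the diaminopyrimidine ring, the methylene link to the aryl ring, the methoxy groups on that ring, and the cymene and the tosyl group on the metal fragment. Here is the whole step, ketone and ruthenium complex on the left: `COc1cc(Cc2cnc(N)nc2N)cc(OC)c1[C:1](C)=[O:3].[RuH:6]<-1<-2<-3<-4<-56(<-[c]7(C)[cH]5[cH]1[c]4(C(C)C)[cH]2[cH]37)<-[NH2:4]CC[N]6S(c1ccc(C)cc1)(=O)=O>>COc1cc(Cc2cnc(N)nc2N)cc(OC)c1[C@@H:1](C)[OH:3].[Ru:6]1<-2<-3<-4<-5<-6([N](S(c7ccc(C)cc7)(=O)=O)CC[NH:4]1)<-[c]1([cH]6[cH]2[c]5([cH]4[cH]13)C(C)C)C`. What happens here is the reduction of a carbonyl group by a ruthenium hydride and the amine bound beside it. In the ketone, C1 bears a methyl group, O3 and the aryl ring, with a methoxy group on each side of the ring carbon that holds C1.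

What sits on Ru6? The ligands on Ru6 at the start include cymene and a tosylated ethylenediamine. Beside them, H6 sits on Ru6 and H4 on N4. Behind the energies and geometries stands OrbMol v2 (a neural network potential). In the drawing C1-H6 and O3-H4 form while Ru6-H6 and N4-H4 break. At the start and at the end the two drawn molecules lie together as a single complex. This is a single step of the cycle, from a complex taken as already formed. In the arrangement computed, the aromatic ring on C1 faces the ring ligand of Ru6.

The forecaster saw the drawing, the kind of step, the method and a note on the starting form, and no number. The forecaster reasoned that the hydride H6 and the proton H4, made more acidic by the tosyl group, would add across the carbonyl in one concerted, asynchronous move through a cyclic arrangement, with H6 leading and H4 finishing downhill of the saddle point. It judged that the hydrogen bond from H4 to O3, already present in the starting complex, polarised the carbonyl. It reasoned that the ortho methoxy groups twisted the aryl ring out of the carbonyl plane, which removed most of the conjugation and left C1 fairly electrophilic despite the electron-rich ring. It expected the crowding at C1 and the mix of steric contact and attractive dispersion between the aryl ring and the cymene largely to cancel, leaving a modest barrier. It judged the amido product stabilised by nitrogen donation to the metal and by the hydrogen bond from the alcohol to that nitrogen, and it expected the step to end slightly uphill. The forecaster reasoned that a nearly thermoneutral step led by the hydride would leave H6 roughly shared at the saddle point, with Ru6-H6 only modestly stretched.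

What did the calculation give for the energy? OrbMol v2 imitates ωB97M-V/def2-TZVPD, and a small network taught at that level on like steps corrected its electronic energies. Zero-point energy is missing from the electronic energies, and a hydrogen moves in this step. Energies are gas-phase electronic energy, measured from the starting form. Climbing from there, you meet an activation barrier of 22.9 kcal/mol. The barrier counts from a single arrangement and conformer of the partners, and a lower one may exist. The guess for the barrier, 9.0 kcal/mol, turned out 13.9 kcal/mol too low. And the far side of the step? The second minimum sits 6.1 kcal/mol above the first. The guess of 2.0 kcal/mol for the end minus the start lay 4.1 kcal/mol too low.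

Where does the hydride stand at the top? The hydride still bridges metal and carbon at the transition state, nearer to carbon, while the proton is on the move. C1-H6 comes to 1.22 Å in the transition structure, and Ru6-H6 reads 1.98 Å at the saddle point. For C1-H6 at the saddle point the guess was 1.55 Å, 0.33 Å too long, and for Ru6-H6 at the saddle point the forecast came to 1.71 Å, 0.27 Å too short. How far has the proton gone? At the transition state O3-H4 measures 1.32 Å, and N4-H4 stands at 1.17 Å in the transition structure. What of the atoms that hold these hydrogens? Ru6-N4 is 2.08 Å at the saddle, and O3-C1 stands at 1.33 Å in the transition state. And the angles at the moving hydrogens? The angle Ru6-H6-C1 measures 149° at the saddle point, and the angle N4-H4-O3 measures 169° in the transition structure. Bond lengths at the start and the end are left out, as too few were checked. The path runs through to the alcohol, and it is less sure that no ion pair, with the hydride alone moved, lies on the way behind a saddle point of its own.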